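Look at the two molecules as drawn. In `[O:6]=[C:2](O)O`, C2 carries two hydroxyl groups and a double bond to O6. In `C/[CH:7]=[C:4](/C)N`, C4 carries an amino group and a methyl group, C7 carries a methyl group and a hydrogen, and a double bond joins C4 and C7. What has to change on the way to `C[C@H:7]1[O:6][C:2](O)(O)[C@@:4]1(C)N`? Compare the drawings and you can see it for yourself. The C4-C2 bond forms and the C7-O6 bond forms. C4-C7 drops to a single bond, and C2-O6 drops to a single bond. At the saddle point, the reacting atoms form a ring of four atoms.

That saddle point and the minima on both sides were optimised at B3LYP-D3(BJ)/def2-SVP, and every other level you meet here is a single point on those geometries. So what should you ask? How high is the barrier at the geometry's own level? What do the other levels give for the same structures, and how far apart are the numbers?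

What follows is electronic energy at B3LYP-D3(BJ)/def2-SVP in the gas phase wherever nothing else is named, with each barrier counted from the separated molecules. On the geometry's own level, the calculation finds a barrier in electronic energy above the separated molecules at B3LYP-D3(BJ)/def2-SVP in the gas phase that comes to 63.0 kcal/mol. A single point on these structures gives a barrier in electronic energy above the separated molecules at M06-2X/def2-TZVP//B3LYP-D3(BJ)/def2-SVP in the gas phase that comes to 65.0 kcal/mol. The remaining single point gives a barrier in electronic energy above the separated molecules at ωB97M-V/def2-TZVP//B3LYP-D3(BJ)/def2-SVP in the gas phase that comes to 62.8 kcal/mol.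

And the shifts, taken in that same order? Set against B3LYP-D3(BJ)/def2-SVP, M06-2X/def2-TZVP//B3LYP-D3(BJ)/def2-SVP raises the barrier, counted from the separated molecules, by 2.0 kcal/mol, both in electronic energy in the gas phase. For the remaining single point, set against B3LYP-D3(BJ)/def2-SVP, ωB97M-V/def2-TZVP//B3LYP-D3(BJ)/def2-SVP moves the barrier, counted from the separated molecules, by 0.2 kcal/mol, which counts as about the same, both in electronic energy in the gas phase.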